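Take the reaction as drawn: `COC(=O)C[C:7]#[N+:1][S-:9].c1csc([CH:4]=[CH2:3])n1>>COC(=O)C[C:7]1=[N:1][S:9][CH2:3][C@@H:4]1c1nccs1`. Start with what sits on the atoms that react. In `COC(=O)C[C:7]#[N+:1][S-:9]` the reacting end is a chain of three atoms, C7, N1 and S9. C7 is triple-bonded to N1, N1 bears a formal plus charge, and S9, at the end of the chain, bears a formal minus charge. This partner is a nitrile sulfide. On its other side C7 carries a methylene group, and that methylene carries the methyl ester, so the ester group stands one carbon removed from C7.

In `[CH2:3]=[CH:4]c1nccs1` the reacting part is the vinyl group. C4 is its inner carbon, with one hydrogen, and it is joined directly to the thiazole ring at the carbon between the ring sulfur and the ring nitrogen. C3 is the outer end, a methylene with two hydrogens. The thiazole is a five-membered ring with one sulfur and one nitrogen.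

Now pair the ends as the product `COC(=O)C[C:7]1=[N:1][S:9][CH2:3][C@@H:4]1c1nccs1` has them. S9 meets the bare methylene end C3, and C7, the carbon with the ester arm, meets C4, the carbon with the thiazole. Two bonds form in this step, C7-C4 and S9-C3. The product holds a new five-membered ring with a nitrogen and a sulfur side by side. Going round it one meets C7, N1, S9, C3 and C4. C7-N1 drops to a double bond, C4-C3 drops to a single bond, and the formal charges on N1 and S9 are gone. The two substituents stand on neighbouring ring atoms: C7 carries the ester arm and C4 carries the thiazole, and C4 is a stereocentre as drawn.

How high is the barrier for this step?

No structure was relaxed in a solvent: each number there rests on single points at the gas-phase geometries and is set against the gas phase; energies are electronic, at B3LYP-D3(BJ)/def2-SVP, the barrier counted from the complex of the two partners; 0.5 kcal/mol or less counts as about the same. The calculation finds a barrier of 9.8 kcal/mol in the gas phase. In acetonitrile the conductor-like model raises the barrier by 1.6 kcal/mol and SMD raises it by 1.8 kcal/mol. In toluene the conductor-like model raises the barrier by 0.8 kcal/mol and SMD raises it by 1.3 kcal/mol. The methyl ester and the thiazole ring come through the step as drawn. In the conductor-like model the barrier comes out 0.8 kcal/mol higher in acetonitrile than in toluene. The charges are IAO charges. The labelled atoms are C7, N1 and S9 of the nitrile sulfide and C3 and C4 of the vinyl group: C7-C4 and S9-C3 form as new bonds, C7-N1 drops to a double bond, and C4-C3 drops to a single bond. At the transition state the labelled atoms bear 0.12 e more charge, signs aside, than at the reactant end of the path. In every 100 steps computed alike whose labelled atoms bear over 0.10 e more charge, signs aside, at the transition state, acetonitrile in the conductor-like model lowers the barrier in 64, raises it in 16 and leaves it about the same in 20: this step belongs to the 16 with the higher barrier; in SMD acetonitrile raises this step's barrier.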